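I start with the drawing and take it atom by atom. The step as drawn is `FC(F)(F)[C:1]#[N+:4][S-:9].CS[CH:8]=[CH2:5]>>CS[C@@H:8]1[S:9][N:4]=[C:1](C(F)(F)F)[CH2:5]1`. C1 carries the trifluoromethyl group and is triply bonded to N4. N4 bears a formal plus charge. S9 hangs on N4 and bears a formal minus charge. S9 has no bond to any carbon on the left. So this partner offers a chain of three atoms, C1, N4 and S9, with carbon at one terminus and sulfur at the other. Now the second partner. C8 carries the methylthio group through its sulfur, plus one hydrogen. C5 is a bare methylene end, doubly bonded to C8.

The step drawn here, read from left to right, is a 1,3-dipolar cycloaddition of a nitrile sulfide to an alkene.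

Now I pair the ends. The drawing joins C1 to C5 and S9 to C8. Two bonds form: C1-C5 and S9-C8. The drawn product holds a ring of five atoms. C5-C8 drops to a single bond. C1-N4 is drawn triple on the left and double on the right. The trifluoromethyl group stays on C1, and the methylthio group stays on C8. C8 now stands beside the ring sulfur S9, and C5 stands between C8 and C1. I commit to that list of changes and move on.

The drawing settles what changes. It leaves open where and how high. I fix my conventions here: barriers are counted from the complex of the two partners; unless something else is named they are given in electronic energy, in the gas phase, at B3LYP-D3(BJ)/def2-SVP. Likewise, the charges are IAO charges and the bond orders are of Wiberg's kind, in the IAO basis.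

Where does the transition state lie? The transition state lies at 20% of the stretch of the path in which the bonds change. Judged by how far the bond changes have come, the transition state is early. How high is it? The calculation gives a barrier of 3.6 kcal/mol in electronic energy above the complex of the two partners at B3LYP-D3(BJ)/def2-SVP in the gas phase. Alongside stands a barrier of 7.6 kcal/mol in electronic energy above the complex of the two partners at ωB97M-V/def2-TZVP//B3LYP-D3(BJ)/def2-SVP in the gas phase.

I check C1-C5 and S9-C8 at that same spot. 20% into the stretch of the path in which the bonds change, the electronic energy at B3LYP-D3(BJ)/def2-SVP in the gas phase stands at 3.6 kcal/mol above the complex of the two partners; C1-C5 is 2.24 Å long (bond order 0.25), S9-C8 is 3.32 Å long (0.13).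

Do C1-C5 and S9-C8 change together or one after the other? Along the path S9-C8 lags behind C1-C5. C1-C5 is half changed at 32% of the stretch of the path in which the bonds change, and S9-C8 is half changed at 57% of that stretch. The path has a single stage.

I go on along the path and read C1-C5 and S9-C8 once more. 75% into the stretch of the path in which the bonds change, the electronic energy at B3LYP-D3(BJ)/def2-SVP in the gas phase stands at 23.8 kcal/mol below the complex of the two partners; C1-C5 is 1.54 Å long (bond order 0.94), S9-C8 is 2.55 Å long (0.62). At 75% of that stretch the path is not yet at its end: the energy there lies 22.4 kcal/mol above the minimum at the product end of the path. The step comes with a reaction energy in electronic energy between the minima at the two ends of the path at B3LYP-D3(BJ)/def2-SVP in the gas phase that comes to -46.2 kcal/mol. For steps of this kind the more reliable ωB97M-V/def2-TZVP puts the reaction energy about 10 kcal/mol lower than B3LYP-D3(BJ)/def2-SVP does, which would make it about -56 kcal/mol for this step.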